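Student: What exactly is "the barrier" of this step, when several numbers can be quoted for it?

Tutor: Let us look at the structures before any number. The step as drawn is `C(=C/c1occ(n1)C(OCc1c2c(ccc1)n(CC)c[c:3]2[Cl:8])=O)/CNC(OC)=O.c1cc[c:7](cc1)[O-:6]>>C(/CNC(=O)OC)=C/c1occ(C(=O)OCc2c3c(n(c[c:3]3[O:6][c:7]3ccccc3)CC)ccc2)n1.[Cl-:8]`. In the substrate, C3 is a member of a five-membered ring that also holds a nitrogen bearing an ethyl group. C3 carries Cl8. One ring neighbour of C3 is a carbon with one hydrogen, bonded to that nitrogen; the other is a fusion carbon shared with the benzene ring, and the next carbon of that benzene ring bears the methylene of the ester chain. The phenoxide carries its negative charge on O6, which is bonded to C7 of the phenyl ring. Between the two sides C3-O6 forms, C3-Cl8 breaks, and Cl8 appears as chloride.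

As drawn, the step is an attack of an anionic nucleophile at a halogen-bearing aromatic carbon.

How high is the saddle point of this step? How far does its height shift from one kind of energy to another? And from which zero is it counted?

To answer these, energies are gas-phase electronic energy, measured from the separated molecules, except where stated. The neural network potential OrbMol v2 supplied both energies and geometries. For this step the calculation shows a barrier of 11.8 kcal/mol in electronic energy above the separate molecules. The path was followed from one initial conformer.

Now go from the bare electronic energy to free energy. The treatment of low modes after Grimme gives each vibration an entropy between that of a harmonic oscillator and that of a free rotor, the softer vibrations standing closer to the rotor, while zero-point energy and enthalpy stay harmonic. The saddle point then carries a barrier of 26.4 kcal/mol in free energy (Grimme's treatment of low modes, 1 atm and 298 K) above the separate molecules. The barrier counted from the isolated molecules grows by 14.6 kcal/mol once free energy takes the place of electronic energy.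

The other question is the zero. Two partners can be counted apart, or from the pair that they form. The same saddle point carries a barrier of 31.5 kcal/mol in electronic energy above the complex of both partners. The electronic barrier is 19.7 kcal/mol higher from the partners' complex than from the separated molecules. In free energy, the saddle point carries a barrier of 31.4 kcal/mol in free energy above the complex of the two partners.

Last, the product side. This step has a -11.3 kcal/mol reaction energy in electronic energy from the first minimum to the last, with the products together as one complex (a count from the complex of the reactants, not from the separated molecules). The potential approximates ωB97M-V in def2-TZVPD. To agree with DFT on steps of this kind, the energy of the saddle point was lowered by three tenths of a kcal/mol.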